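Step to keep for later, as drawn: `CCC(=O)[C:9]1=[C:2](OC)[CH2:7][S:6](=O)(=O)[CH2:8]1>>CCC(=O)[C:9]([C:2](OC)=[CH2:7])=[CH2:8].O=[S:6]=O`. Start with what sits where. C9 carries a propanoyl group, its ketone carbon bonded straight to C9 and an ethyl chain beyond that carbon. C2 carries a methoxy group through its oxygen, and a double bond joins C9 to C2. Right next to these two stand the methylene carbons: C7 is bonded to C2, C8 is bonded to C9, and each has two hydrogens and nothing else beyond its ring bonds. Both methylene carbons are bonded to S6, a sulfone sulfur with two oxygens on it. The reactant's ring has five atoms; going round, they are S6, C7, C2, C9 and C8, then back to S6. As drawn, from left to right, this step is a cheletropic loss of sulfur dioxide from a 3-sulfolene to a diene.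

Now the changes, reading one side against the other. C7-S6 breaks and C8-S6 breaks, and S6 departs with both of its oxygens as `O=S=O`. Nothing else departs: the propanoyl group and the methoxy group stay on their carbons, and every hydrogen stays where it was drawn. No bond forms between atoms that were apart in the reactant, and the four carbons of the ring keep their carbon neighbours. C7-C2 rises to a double bond and C9-C8 rises to a double bond, while C2-C9 drops to a single bond. New in the diene `[CH2:7]=[C:2](OC)[C:9](=[CH2:8])C(=O)CC` are the open chain and its two methylene ends, C7 and C8, with the methoxy group and the propanoyl group on the two inner carbons.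

The geometries come from B3LYP-D3(BJ)/def2-SVP; the barriers, electronic energies in the gas phase, count from the reactant at its lowest located minimum. Between M06-2X/def2-TZVP and ωB97M-V/def2-TZVP this step's barrier moves by +1.5 kcal/mol: from 34.1 kcal/mol to 35.6 kcal/mol. Among the 477 steps of its class computed alike the median move is +2.1 kcal/mol; between +1.7 kcal/mol and +2.7 kcal/mol lie eight of ten: this step lies under the lower end of that span. Add the class's median to a barrier at M06-2X/def2-TZVP: in eight of ten or more of these steps the sum lay within 0.6 kcal/mol of the barrier at ωB97M-V/def2-TZVP; on a next step of the class allow for as much. Held against this step: the sum, 36.2 kcal/mol, lies 0.6 kcal/mol from the barrier at ωB97M-V/def2-TZVP, 35.6 kcal/mol: inside the allowance.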